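`o1ccc(COc2ccccc2)c1C(=O)N(C[CH:7]=[CH2:8])c1ccc(=O)n([c:3]1)C`

How close do C8 and C3 stand at the transition state of this ring closure, and how high is the barrier to it?

The step as drawn is `o1ccc(COc2ccccc2)c1C(=O)N(C[CH:7]=[CH2:8])c1ccc(=O)n([c:3]1)C>>C(c1c(C(N2C[CH:7][CH2:8][c:3]3n(C)c(=O)ccc23)=O)occ1)Oc1ccccc1`. The step is a closure of a six-membered ring by an aryl radical at an allyl group.

In the reactant, C3 is a ring carbon with an open valence and no hydrogen. It lies between the methylated ring nitrogen and the ring carbon that carries the amide nitrogen. That amide nitrogen bears two groups: the allyl group, in which C7 is double-bonded to the terminal methylene carbon C8, and a furan carbonyl group, whose furan carries a phenoxymethyl group. The furan, the carbonyl group and the phenoxymethyl group appear unchanged on both sides of the drawing.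

One bond forms, C8-C3, and no drawn bond breaks. C8-C7 becomes a single bond, and in the product the open valence sits on C7.

Two questions remain open about the structure at the transition state. How long is the forming bond there, and how much has the allyl double bond stretched?

The transition state has C8-C3 of length 2.33 Å in the transition state, and the new bond in the product appears as a C8-C3 distance of 1.50 Å at the path's product end. Three distances describe the allyl double bond: a C8-C7 distance of 1.32 Å at the reactant end of the path, a C8-C7 distance of 1.35 Å in the transition structure and a C8-C7 distance of 1.49 Å at the path's product end.

Now the energies. For these, barriers start from the reactant-side minimum, in gas-phase electronic energy. The source of the geometries and energies is the neural network potential OrbMol v2.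

What is the barrier? The closure has a 5.4 kcal/mol barrier. The path was followed from a single starting conformer.

Where does the step finish? The calculation assigns it a -37.7 kcal/mol reaction energy from the first minimum to the last. The potential approximates ωB97M-V with def2-TZVPD.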